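The diene `Br[C:5]([CH:3]=[CH2:7])=[CH2:6]` carries bromine on C5, an inner carbon, and ends in the two methylene carbons C6 and C7. The aldehyde `CN(C)C(=O)C[CH:1]=[O:9]` offers its carbon-oxygen double bond, C1 and O9, and a methylene joined to C1 carries the dimethylcarbamoyl group. In the second aldehyde, `O=[N+]([O-])c1cccc(C[CH:1]=[O:9])c1`, that same methylene carries a 3-nitrophenyl group. Nothing else differs between the two reactions. Two bonds form, C7-C1 and C6-O9, and a six-membered ring closes with oxygen in it, as `Br[C:5]([CH:3]=[CH2:7])=[CH2:6].CN(C)C(=O)C[CH:1]=[O:9]>>CN(C)C(=O)C[C@H:1]1[CH2:7][CH:3]=[C:5](Br)[CH2:6][O:9]1` draws it.

What should the change do to the barrier? The group that changes stands on no atom that gains a bond: it sits on the neighbour of C1. The forecaster reasoned that each group could reach C1 only through the bonds between them and through space. It expected a comparable pull of electrons on C1 from both groups. The forecaster pictured the polarised amide carbonyl near the diene, with a repulsion that would work against that pull. The forecaster thought the nitro-bearing ring would give the diene an attractive contact. The forecaster expected the 3-nitrophenyl member to have the lower barrier. The forecaster guessed a size for the gap as well.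

Unless something else is named, barriers are counted from the separated molecules and given in electronic energy, in the gas phase, at ωB97M-V/def2-TZVP//B3LYP-D3(BJ)/def2-SVP. The blind forecast that the 3-nitrophenyl member would have the lower barrier holds: the barrier in electronic energy above the separated molecules at ωB97M-V/def2-TZVP//B3LYP-D3(BJ)/def2-SVP in the gas phase for the dimethylcarbamoyl member, 25.3 kcal/mol, is higher than that for the 3-nitrophenyl member, 23.6 kcal/mol. On the size of the gap, the blind forecast of 1.5 kcal/mol for the gap by which the 3-nitrophenyl member would lie below the other, both barriers taken in electronic energy above the separated molecules at ωB97M-V/def2-TZVP//B3LYP-D3(BJ)/def2-SVP in the gas phase, came out 0.2 kcal/mol too small, which counts as a hit.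

How does the change read from one member to the other? In the calculation, the barrier in electronic energy above the separated molecules at ωB97M-V/def2-TZVP//B3LYP-D3(BJ)/def2-SVP in the gas phase of the 3-nitrophenyl member lies 1.7 kcal/mol below that of the dimethylcarbamoyl member.

What do the two transition states look like? Each is endo, and its reacting atoms form a ring of six atoms. The changed methylene stands on C1, and the question goes to C7-C1 and then to C6-O9, the bond at the oxygen of that same carbonyl. Bond orders are Wiberg bond orders in the IAO basis, at B3LYP-D3(BJ)/def2-SVP. The two members are about the same in the C7-C1 distance, the C6-O9 distance, the mean share of their change in bond order that the two forming bonds have made and the synchronicity, all at the transition state.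

Where along the path do the two saddle points stand? The transition state is central in both members.

And where does the step end? For the finished ring, the reaction energy in electronic energy between the separate, relaxed molecules of the two sides at ωB97M-V/def2-TZVP//B3LYP-D3(BJ)/def2-SVP in the gas phase for the dimethylcarbamoyl member, -29.5 kcal/mol, and that for the 3-nitrophenyl member, -30.2 kcal/mol, are about the same.

And the barriers at the level used for the geometries? The barrier in electronic energy above the separated molecules at B3LYP-D3(BJ)/def2-SVP in the gas phase for the dimethylcarbamoyl member, 19.7 kcal/mol, is higher than that for the 3-nitrophenyl member, 16.6 kcal/mol.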